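Student: When `N[c:7]1[cH:8][n:2][nH][c:4]1N` closes to the bicyclic `NC1=CN2NC12N`, what happens to the new bond along the way, and how high is the climb?

Tutor: Begin with the bonds, named by their labels. One new bond has to be made: C4-N2 forms. Nothing is drawn as broken. In the labelled reactant `N[c:7]1[cH:8][n:2][nH][c:4]1N`, C4 is the ring carbon that carries an amino group and is bonded to the ring nitrogen bearing hydrogen. N2 is the other ring nitrogen, bonded to C8. C4 and N2 are both neighbours of that hydrogen-bearing nitrogen, so joining them closes a ring of three atoms, and that small ring is also the smallest ring through C4 and N2 at the transition state. In the product `N[C:7]1=[CH:8][N:2]2N[C:4]21N` the same closure leaves a second ring of four atoms: C4, C7, C8 and N2. The two rings share the new bond. The amino groups on C4 and C7 stay where they are.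

That leaves several things open. Where do C4 and N2 stand when the bonds begin to change, and what is the energy there? Where on the path does the transition state lie? How high is it? And does the path have one stage or several?

Two conventions are needed. For the energies, energies are given in electronic energy at B3LYP-D3(BJ)/def2-SVP in the gas phase, unless something else is named, and a barrier is counted from the minimum at the reactant end of the path. For the bonding, the charges are IAO charges and the bond orders are of Wiberg's kind, in the IAO basis.

Look now at the gap between C4 and N2 near the start of the stretch. The calculation gives this position: 6% into the stretch of the path in which the bonds change, the electronic energy at B3LYP-D3(BJ)/def2-SVP in the gas phase stands at 91.0 kcal/mol above the minimum at the reactant end of the path; C4-N2 is 1.97 Å long (bond order 0.21).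

Next, the top of the path. According to the calculation, the transition state comes at 30% of the stretch of the path in which the bonds change. As for its character, judged by how far the bond changes have come, the transition state is central. The height of that point comes out as a 94.6 kcal/mol barrier in electronic energy above the minimum at the reactant end of the path at B3LYP-D3(BJ)/def2-SVP in the gas phase. On the same geometries, the second method gives a 90.2 kcal/mol barrier in electronic energy above the minimum at the reactant end of the path at ωB97M-V/def2-TZVP//B3LYP-D3(BJ)/def2-SVP in the gas phase.

How far along is the new bond when it has made the middle of its change? In the calculation, C4-N2 reaches half of its change at 38% of the stretch of the path in which the bonds change.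

On the number of stages, the path runs in one stage.

What remains is the product end. Keep your eye on the same two atoms, now as one edge of the ring of three, and on the energy that goes with them. By the calculation, 96% into the stretch of the path in which the bonds change, the electronic energy at B3LYP-D3(BJ)/def2-SVP in the gas phase stands at 81.9 kcal/mol above the minimum at the reactant end of the path; C4-N2 is 1.53 Å long (bond order 0.84).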